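Drawn with its labels, the reaction is `c1c(OCCC[N:8]2CCCC(C2)(C)C)ccc(c1)C(C)(CC)C.C[CH2:9][Br:7]>>CCC(C)(C)c1ccc(OCCC[N@+:8]2([CH2:9]C)CCCC(C)(C)C2)cc1.[Br-:7]`. The substrate holds a saturated six-membered ring with one nitrogen atom in it and two methyl groups on one ring carbon. That nitrogen is N8: it bears two ring methylene groups and a chain of three methylene groups, and one of the ring methylene groups separates it from the carbon with the two methyl groups. The chain ends at an ether oxygen on a benzene ring, which carries a branched five-carbon group opposite the oxygen. C9 in the bromoethane is a methylene group with a methyl group and Br7 on it. Between the two sides N8-C9 forms and C9-Br7 breaks; in the product N8 carries a formal positive charge and four carbon neighbours, and Br7 stands alone as bromide.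

The step is a halide displacement at carbon by a tertiary amine.

How high is the barrier of this step, and does that question have one number for an answer? Which kind of energy is being quoted, and from which zero?

Barriers start from the isolated molecules, in gas-phase electronic energy, except where stated. Both geometries and energies were obtained with OrbMol v2 (a neural network potential). For the saddle point the computation shows a 26.3 kcal/mol barrier, in electronic energy, above the separate molecules. A single starting conformer lies behind the barrier.

The next kind of energy is free energy, with its low modes treated after Grimme. That treatment places each vibration between an oscillator and a free rotor, and the softer the vibration, the closer it stands to the rotor. The same saddle point then stands at a 41.1 kcal/mol barrier, in free energy (low modes after Grimme, 1 atm and 298 K), above the isolated molecules. On the scale of free energy, the barrier counted from the separated molecules is 14.8 kcal/mol higher than in electronic energy.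

From where is the barrier counted, and how far apart do the possible zeros lie? The electronic barrier is 4.3 kcal/mol higher from the complex of both partners than from the isolated molecules. That count gives a 30.6 kcal/mol barrier, in electronic energy, above the partners' complex. Beside it stands a 33.5 kcal/mol barrier, in free energy, above the complex of both partners. The potential was built to copy ωB97M-V/def2-TZVPD.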